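Look at what the two partners carry. The diene is `CO/[CH:6]=[CH:4]/[CH:7]=[CH2:3]`: a methoxy group sits on C6, C4 and C7 are its inner carbons, and C3 is a methylene end. Its partner is `COC[CH:9]=[S:5]`, with C9 double-bonded to S5 and a methoxymethyl group on C9. What can you read from that? The two ends of the diene differ, and the two ends of the carbon-sulfur double bond differ too, which leaves two ways to join them.

In one orientation, C3-C9 and C6-S5 form: `CO/[CH:6]=[CH:4]/[CH:7]=[CH2:3].COC[CH:9]=[S:5]>>COC[C@@H:9]1[CH2:3][CH:7]=[CH:4][C@H:6](OC)[S:5]1`. In the ring of `COC[C@@H:9]1[CH2:3][CH:7]=[CH:4][C@H:6](OC)[S:5]1`, S5 stands between C9 and C6, and the two carbons with groups on them flank the sulfur. In the other orientation, C6-C9 and C3-S5 form: `CO/[CH:6]=[CH:4]/[CH:7]=[CH2:3].COC[CH:9]=[S:5]>>COC[C@@H:9]1[C@H:6](OC)[CH:4]=[CH:7][CH2:3][S:5]1`. Here C6 and C9, each with its group, become neighbours in `COC[C@H:9]1[S:5][CH2:3][CH:7]=[CH:4][C@H:6]1OC`, and S5 stands between C9 and C3. Both products are rings of six atoms.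

Each orientation also goes by two names, endo and exo, with the methoxymethyl group as the reference. That makes four paths: the endo sulfur at more-substituted end path and the exo sulfur at more-substituted end path on one side of the fork, the endo sulfur at less-substituted end path and the exo sulfur at less-substituted end path on the other. In all four, C4-C7 rises to a double bond, and C3-C7, C4-C6 and C9-S5 each drop to a single bond.

You now have three open questions. How far have the new bonds come at each transition state? How high is each barrier? And what differs between the paths?

Before we count, note that the charges are IAO charges and the bond orders are of Wiberg's kind, in the IAO basis, at B3LYP-D3(BJ)/def2-SVP. Start with the endo sulfur at more-substituted end path, where C3-C9 has covered 28% of the way to its product bond order at the transition state of the endo sulfur at more-substituted end path; in the same transition state, C6-S5 has covered 14% of the way to its product bond order. On the exo sulfur at more-substituted end path, C3-C9 has covered 31% of the way to its product bond order at the transition state of the exo sulfur at more-substituted end path, and C6-S5 has covered 17% of the way to its product bond order.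

Now cross the fork. On the endo sulfur at less-substituted end path, C6-C9 has covered 29% of the way to its product bond order at the transition state of the endo sulfur at less-substituted end path, and C3-S5 has covered 34% of the way to its product bond order. On the exo sulfur at less-substituted end path, C6-C9 has covered 31% of the way to its product bond order at the transition state of the exo sulfur at less-substituted end path, and C3-S5 has covered 41% of the way to its product bond order. As for position along the path, the transition state is early in all four paths.

How high is each barrier? Here the level is ωB97M-V/def2-TZVP//B3LYP-D3(BJ)/def2-SVP in the gas phase, energies are told in electronic energy and a barrier is measured from the separated molecules, save where something else is named. The calculation places the four in rising order of the barrier in electronic energy above the separated molecules at ωB97M-V/def2-TZVP//B3LYP-D3(BJ)/def2-SVP in the gas phase: the endo sulfur at more-substituted end path, 5.1 kcal/mol; the exo sulfur at more-substituted end path, 6.8 kcal/mol; the endo sulfur at less-substituted end path, 9.1 kcal/mol, and the exo sulfur at less-substituted end path, 9.9 kcal/mol, about the same. The endo sulfur at more-substituted end path is favoured over the exo sulfur at more-substituted end path, of the paths computed. Between those two, the barrier in electronic energy above the separated molecules at ωB97M-V/def2-TZVP//B3LYP-D3(BJ)/def2-SVP in the gas phase of the endo sulfur at more-substituted end path lies 1.7 kcal/mol below that of the exo sulfur at more-substituted end path. Set against the other orientation, the barrier in electronic energy above the separated molecules at ωB97M-V/def2-TZVP//B3LYP-D3(BJ)/def2-SVP in the gas phase of the endo sulfur at more-substituted end path lies 4.0 kcal/mol below that of the endo sulfur at less-substituted end path. Likewise, the barrier in electronic energy above the separated molecules at ωB97M-V/def2-TZVP//B3LYP-D3(BJ)/def2-SVP in the gas phase of the endo sulfur at more-substituted end path lies 4.8 kcal/mol below that of the exo sulfur at less-substituted end path.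

What about the products? The computed values come in rising order of the reaction energy in electronic energy between the separate, relaxed molecules of the two sides at ωB97M-V/def2-TZVP//B3LYP-D3(BJ)/def2-SVP in the gas phase: the endo sulfur at more-substituted end path, -43.3 kcal/mol, and the exo sulfur at more-substituted end path, -42.6 kcal/mol, about the same; the endo sulfur at less-substituted end path, -39.9 kcal/mol, and the exo sulfur at less-substituted end path, -39.4 kcal/mol, about the same. Does the reaction energy go along with the barrier here? Among the four paths, in every pair that differs in both, the lower barrier in electronic energy above the separated molecules at ωB97M-V/def2-TZVP//B3LYP-D3(BJ)/def2-SVP in the gas phase goes with the lower reaction energy between the separate, relaxed molecules of the two sides; in one further pair the barrier differs though the reaction energy does not.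

Now the charges at the transition state. For the carbon of the partner, the calculation has them in rising order of the charge on C9 at the transition state: the exo sulfur at less-substituted end path, -0.29 e, and the endo sulfur at less-substituted end path, -0.28 e, about the same; the exo sulfur at more-substituted end path, -0.20 e, and the endo sulfur at more-substituted end path, -0.18 e, about the same. On the sulfur, you find S5 with a charge of -0.18 e at the transition state of the endo sulfur at more-substituted end path and S5 with a charge of -0.17 e at the transition state of the exo sulfur at more-substituted end path. Across the fork stand S5 with a charge of -0.05 e at the transition state of the endo sulfur at less-substituted end path and S5 with a charge of -0.03 e at the transition state of the exo sulfur at less-substituted end path. Does the charge on C9 go along with the barrier? Among the four paths, in every pair that differs in both, the lower barrier in electronic energy above the separated molecules at ωB97M-V/def2-TZVP//B3LYP-D3(BJ)/def2-SVP in the gas phase goes with the less negative charge on C9 at the transition state; in one further pair the barrier differs though that charge does not. And does the charge on S5 go along with the barrier? Among the four paths, in every pair that differs in both, the lower barrier in electronic energy above the separated molecules at ωB97M-V/def2-TZVP//B3LYP-D3(BJ)/def2-SVP in the gas phase goes with the more negative charge on S5 at the transition state; in one further pair the barrier differs though that charge does not.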